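`CCOC[C@@:9]1([Cl:1])[N:4]=[N:2]1`

A chlorine, Cl1, and an ethoxymethyl arm sit on C9, the one ring carbon of the reactant: `CCOC[C@@:9]1([Cl:1])[N:4]=[N:2]1>>CCOC[C:9][Cl:1].[N:4]#[N:2]`. As drawn, from left to right, this step is a loss of dinitrogen from a diazirine to a carbene.

The reactant is a small ring with a side chain. Its ring has three members, one carbon and two nitrogens, with a double bond between the two nitrogens. Each nitrogen, N4 and N2, is bonded to the other nitrogen and to C9, and neither carries a hydrogen. That gives C9 four neighbours: Cl1, N4, N2 and the methylene carbon of the arm. Going out along the arm from C9, there is that methylene group, then an ether oxygen, then an ethyl group. No atom of the arm carries a label, and the arm is drawn the same on both sides of the arrow. No atom on either side is drawn with a formal charge.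

One molecule stands on the left of the arrow and two stand on the right. Two bonds break in this step: C9-N4 and C9-N2. With both of them gone, the ring is open and the two nitrogens have no link left to carbon. N4-N2 rises to a triple bond, and these two atoms make up a separate molecule of dinitrogen, `N#N`. The other product is `CCOC[C:9][Cl:1]`, in which C9 now bears just two groups, Cl1 and the methylene carbon of the arm. C9-Cl1 is drawn as a single bond on both sides of the arrow.

Both barriers count from the reactant at its lowest located minimum, at B3LYP-D3(BJ)/def2-SVP in the gas phase, with geometries and harmonic frequencies of that level; in this class one molecule passes through the saddle point. Vibrations keep half a quantum each even at absolute zero: the zero-point energy; its change on the way to the saddle point goes into the barrier. In electronic energy 33.5 kcal/mol, with zero-point energy 31.2 kcal/mol: this reaction's correction comes to -2.3 kcal/mol. 53 reactions of the class are counted: their median correction is -2.0 kcal/mol, and four of five run from -2.4 kcal/mol to -1.7 kcal/mol. Among these reactions a correction of -2.0 kcal/mol brought the electronic barrier to the one with zero-point energy, within a margin of 0.4 kcal/mol, in at least four cases in five. What the median correction gives here, 31.5 kcal/mol, misses the computed 31.2 kcal/mol by 0.3 kcal/mol: inside the margin.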